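`Fc1ccc([C:6]#[N+:5][O-:3])cc1.C[C:1]#[CH:8]`

The bonds to make are C6-C8 and O3-C1, and the drawing shows which atoms they join: `Fc1ccc([C:6]#[N+:5][O-:3])cc1.C[C:1]#[CH:8]>>C[c:1]1[o:3][n:5][c:6](-c2ccc(F)cc2)[cH:8]1`. The step drawn here, read from left to right, is a 1,3-dipolar cycloaddition of a nitrile oxide to an alkyne.

On the left stand two molecules. One is the nitrile oxide `[O-:3][N+:5]#[C:6]c1ccc(F)cc1`: a benzene ring with fluorine at one position and, opposite it, the chain of C6, N5 and O3. C6 is triple-bonded to N5, N5 carries a formal positive charge, and O3, single-bonded to N5, carries a formal negative charge. The other is propyne, `[CH:8]#[C:1]C`, with C1 triple-bonded to C8; C1 bears a methyl group and C8 bears one hydrogen. On the right stands one molecule, the isoxazole `C[c:1]1[cH:8][c:6](-c2ccc(F)cc2)[n:5][o:3]1`, a five-membered ring of three carbons, one nitrogen and one oxygen, drawn with no formal charges. The new bond C6-C8 joins the carbon bearing the fluorophenyl group to the hydrogen-bearing end of the alkyne. The new bond O3-C1 joins the oxygen to the methyl-bearing end. C6-N5 drops to a double bond in the ring, and C8-C1 drops to a double bond in the ring. As drawn, no pair of bonded atoms comes apart.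

One set of geometries, optimised at B3LYP-D3(BJ)/def2-SVP, serves both levels; reaction energies are differences between the separate, relaxed molecules of the two sides; electronic energies in the gas phase are used throughout. For this step the calculation gives a reaction energy of -76.5 kcal/mol at B3LYP/def2-SVP and of -82.0 kcal/mol at B3LYP-D3(BJ)/def2-SVP; the shift is -5.5 kcal/mol. Over 231 counted steps of this class, the shift has a median of -7.0 kcal/mol, eight of ten from -8.5 kcal/mol to -5.4 kcal/mol; among those counted, this step lies inside that span. With a further step of this class in hand, take 7.0 kcal/mol off its reaction energy at B3LYP/def2-SVP to estimate the one at B3LYP-D3(BJ)/def2-SVP, with a margin of 1.6 kcal/mol, as far as that span reaches from the median; such a margin covers the move from one level to the other and says nothing of the error left at the second. For this step the rule yields -76.5 kcal/mol less 7.0 kcal/mol, that is -83.5 kcal/mol, where B3LYP-D3(BJ)/def2-SVP gives -82.0 kcal/mol, 1.5 kcal/mol away, inside the margin.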